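`CO[CH2:2][C@@H:7](C#N)[O:4][CH:6]=[O:8]>>CO/[CH:2]=[CH:7]/C#N.[O:4]=[CH:6][OH:8]`

`N#C[C@H:7]([CH2:2]C(F)(F)F)[O:4][CH:6]=[O:8]>>N#C/[CH:7]=[CH:2]/C(F)(F)F.[O:4]=[CH:6][OH:8]`

Read from left to right, both reactions drawn here are of one class: each is an ester pyrolysis (syn elimination of an acid from a carboxylic or carbonic ester).

The single change between the two structures is the group on C2: a methoxy group, bonded through its oxygen, in the methoxy member, and a trifluoromethyl group, bonded through its carbon, in the trifluoromethyl member. Everything else in the two reactants is the same. Each is a formate ester built on a two-carbon unit, C2 and C7. C7 carries a hydrogen, a cyano group and the ester oxygen O4; O4 is bonded to the formyl carbon C6, and C6 carries the carbonyl oxygen O8. C2 carries two hydrogens, one of them H2, besides the varied group. In both members H2-O8 forms, H2-C2 breaks and C7-O4 breaks, and the reacting atoms C2, H2, O8, C6, O4 and C7 form a ring of six atoms at the transition state. C2-C7 rises to a double bond, O4-C6 rises to a double bond, and C6-O8 drops to a single bond. The varied group stands directly on C2, an atom that loses its bond to H2, and lies outside that ring. The cyano group stands on the neighbouring reacting atom C7. The products are formic acid, with the former H2 on O8, and an alkene with the cyano group on C7 and the varied group on C2, drawn trans across the new double bond.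

Two barriers that lie 1.0 kcal/mol or less apart count as too close to call; a barrier means, for both members, the height above the reactant at its lowest located minimum; the level B3LYP-D3(BJ)/def2-SVP and the gas phase apply to every barrier here; no structure is optimised anew for the other kind of energy: geometries and harmonic frequencies are those of B3LYP-D3(BJ)/def2-SVP; a free energy here means 298.15 K and an ideal gas at 1 atm for every molecule. For the methoxy member the barrier in electronic energy is 49.3 kcal/mol, for the trifluoromethyl member it is 45.6 kcal/mol: the trifluoromethyl member has the lower barrier, by 3.7 kcal/mol. The barriers in free energy are 44.5 kcal/mol for the methoxy member and 41.3 kcal/mol for the trifluoromethyl member: the two lie 3.2 kcal/mol apart, and the trifluoromethyl member has the lower barrier. With the change of the kind of energy the methoxy member's barrier moves by -4.8 kcal/mol and the trifluoromethyl member's by -4.3 kcal/mol; the trifluoromethyl member's barrier less the methoxy member's makes a gap of -3.7 kcal/mol before the change and of -3.2 kcal/mol after, a move of 0.5 kcal/mol. For the 204 pairs counted in this class, which 220 reactions make up, 4.7 kcal/mol is the median size of a barrier's move and 0.5 kcal/mol that of a gap's; eight of ten gaps move by 1.2 kcal/mol or less; taken over the 146 pairs whose gap is called in electronic energy: the same order in free energy in 135, the other order in none, too close to call in 11; the class's count takes in this pair too. With a further pair of the class in view, the gap in electronic energy carries over to free energy as it is, within 1.2 kcal/mol in eight cases of ten; the barriers themselves move at least twice as far: 4.7 kcal/mol in the median against 0.5 kcal/mol; what is counted is what the change of the kind of energy does to a pair's gap, not the error of the harmonic treatment. With 0.5 kcal/mol, the move of this pair's gap lies within the allowance of 1.2 kcal/mol; the pair's order holds: the trifluoromethyl member has the lower barrier in electronic energy and in free energy.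

How often such an estimate holds was counted on some computed cases of the class; for further cases it may hold less often.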